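Let us write the step across the board: `CC(=O)c1cc(C)c[n:4]c1.C[C:2]1(C(F)(F)F)[O:1][O:3]1>>CC(=O)c1cc(C)c[n+:4]([O-:1])c1.C[C:2](C(F)(F)F)=[O:3]`. The forecaster thought of the lone pair on N4 reaching O1 along the line of the O1-O3 bond. As drawn, from left to right, this step is an oxidation of a pyridine at nitrogen to its N-oxide by a dioxirane. Partner A is `CC(=O)c1c[n:4]cc(C)c1`, which bears N4, and partner B is `C[C:2]1(C(F)(F)F)[O:1][O:3]1`, which bears O1, C2 and O3.

Partner A has a six-membered ring with an acetyl group and a methyl group on it. Partner B has a three-membered ring, and its carbon bears a methyl group and a trifluoromethyl group. As drawn, N4-O1 forms, O1-O3 breaks, O1-C2 breaks and O3-C2 rises to a double bond.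

Now we follow the forecaster to a barrier. The forecaster reasoned that the trifluoromethyl group on C2 would make the oxygens of the dioxirane much more electrophilic and lower the barrier. The acetyl group should reduce the nucleophilicity of N4, and the methyl group should partly compensate by donation. The forecaster concluded that a moderately deactivated nucleophile would meet a very reactive oxidant, and that this pairing would set the height of the barrier.

Then we draw the saddle point the way the forecaster pictured it. O1-O3 should be well stretched because its cleavage would be the driving event. O1-C2 should be only moderately lengthened because the carbonyl would form late in the passage. The forecaster judged that a large exothermicity and a peroxide bond already substantially broken would make the transition state central.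

We turn to the calculation and ask how high the climb is. What follows is electronic energy at ωB97M-V/def2-TZVP on geometries from B3LYP-D3(BJ)/def2-SVP in the gas phase, with each barrier counted from the complex of the two partners, wherever nothing else is named. On the geometries optimised at B3LYP-D3(BJ)/def2-SVP, the saddle point's and those of the minima on both sides, the barrier in electronic energy above the complex of the two partners in the gas phase comes to 10.4 kcal/mol at B3LYP-D3(BJ)/def2-SVP, 8.6 kcal/mol at B3LYP-D3(BJ)/def2-TZVP, 19.3 kcal/mol at M06-2X/6-311+G(d,p), 18.2 kcal/mol at ωB97X-D/def2-SVP and 19.1 kcal/mol at ωB97M-V/def2-TZVP. The blind forecast of 13.0 kcal/mol for the barrier in electronic energy above the complex of the two partners at ωB97M-V/def2-TZVP//B3LYP-D3(BJ)/def2-SVP in the gas phase turned out 6.1 kcal/mol too low. Beside that barrier we write a reaction energy of -32.6 kcal/mol in electronic energy between the minima at the two ends of the path at ωB97M-V/def2-TZVP//B3LYP-D3(BJ)/def2-SVP in the gas phase.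

Next we split the saddle point into what each partner pays. The electronic distortion energy of partner A at B3LYP-D3(BJ)/def2-SVP in the gas phase, 1.8 kcal/mol, is smaller than that of partner B, 29.5 kcal/mol. Set against these we write an electronic interaction energy of -30.3 kcal/mol between the two distorted partners at the transition state at B3LYP-D3(BJ)/def2-SVP in the gas phase.

What do the bonds look like? We begin at the peroxide bond with O1-O3 measuring 1.49 Å at the reactant end of the path; next comes O1-O3 measuring 1.92 Å at the transition state. The forecast of 1.95 Å for O1-O3 turned out 0.03 Å too long, which counts as a hit. The other ring bond to O1 starts as O1-C2 measuring 1.38 Å at the reactant end of the path, and next comes O1-C2 measuring 1.44 Å at the transition state. The forecast of 1.70 Å for O1-C2 turned out 0.26 Å too long. The new bond from the nitrogen appears as N4-O1 measuring 1.81 Å, and we finish it with N4-O1 measuring 1.28 Å at the product end of the path.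

Let us look at the electrons too. Charges are IAO charges and bond orders are Wiberg bond orders in the IAO basis, at B3LYP-D3(BJ)/def2-SVP. On the nitrogen we see -0.28 e on N4 at the reactant end of the path, and next comes -0.02 e on N4 at the transition state. On the oxygen that stays with the ketone we see -0.21 e on O3 at the reactant end of the path, and next comes -0.47 e on O3 at the transition state. Partner A has given up 0.48 e of charge at the transition state, and partner B has taken up 0.48 e of charge at the transition state.

How far has each bond come? N4-O1 has covered 39% of the way to its product bond order at the transition state, and O1-O3 has covered 54% of the way to its product bond order. O1-C2 has covered 10% of the way to its product bond order. The three forming and breaking bonds have made 34% of their change in bond order on average. The blind forecast that the transition state would be central does not hold: this is an early transition state.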